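The bonds at stake in `C[C:1]#[CH:8].C1CCC([S:3][OH:6])C1>>C/[CH:1]=[CH:8]/[S@:3](C1CCCC1)=[O:6]` are C1-H6 and C8-S3, which form, and O6-H6, which breaks. As drawn, from left to right, this step is a syn addition of a sulfenic acid to an alkyne over five centres, giving the vinyl sulfoxide. Partner A is `[CH:8]#[C:1]C`, which bears C1 and C8, and partner B is `[OH:6][S:3]C1CCCC1`, which bears S3, O6 and H6. Five atoms take part: C1, C8, S3, O6 and H6. C1 carries the methyl group, C8 carries its own hydrogen, S3 carries the cyclopentyl ring and O6, and O6 carries H6. The ring has five carbon atoms, and none of its bonds stands among those that change. Both new bonds land on the carbons of the triple bond: H6 goes to the carbon with the methyl group, S3 to the terminal carbon. In the product the former H6 stands on C1, S3 stands on C8, O6 remains on S3 with a double bond in place of the single bond, and a double bond joins C1 and C8 in place of the triple bond.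

Do these bonds change in one stage or in several, and do the two bonds at H6 move as a pair? Along the path the bonds change in one stage, and along the path O6-H6 and C1-H6 change together. What does the saddle point look like? The optimised structure has 1.47 Å for C1-H6 and 2.34 Å for C8-S3 and 1.15 Å for O6-H6 at the transition state. Set beside these are an O6-H6 distance of 0.97 Å at the reactant end of the path, a C1-H6 distance of 1.10 Å at the product end of the path and a C8-S3 distance of 1.81 Å. The same structure has a single imaginary frequency of 846i cm-1. What moves in this mode? Of the stretching of the three forming and breaking bonds in the imaginary mode, C1-H6 makes up 56%, and of the stretching of the three forming and breaking bonds in the imaginary mode, O6-H6 makes up 43%. Of the stretching of the three forming and breaking bonds in the imaginary mode, C8-S3 makes up 1%.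

For the next questions, the bond orders are of Wiberg's kind, in the IAO basis and the charges are IAO charges, at B3LYP-D3(BJ)/def2-SVP. How far has each bond come at the saddle point? C1-H6 has made 36% of its change in bond order at the transition state, C8-S3 has made 46% of its change in bond order and O6-H6 has made 37% of its change in bond order. At the transition state, O6-H6 and C1-H6 are about equally far along, and the three forming and breaking bonds have made 40% of their change in bond order on average at the transition state. The triple bond of partner A shows C1-C8 with a bond order of 2.35. Does the saddle point stand nearer the reactants or the product? The saddle point is early, and the structure has a synchronicity of 0.92 at the transition state.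

Which partner gives electrons? Partner B has given up 0.17 e of charge at the transition state, and partner A has taken up 0.17 e of charge at the transition state. Where does that charge show up on the atoms? The path runs from a charge of 0.30 e on S3 at the reactant end of the path to a charge of 0.60 e on S3 at the transition state. Beside it stand a charge of -0.01 e on C1 at the reactant end of the path and a charge of -0.16 e on C1 at the transition state.

How high is the barrier, and what does the bending of each partner into shape cost? What follows is electronic energy at PBE0-D3(BJ)/def2-SVP on geometries from B3LYP-D3(BJ)/def2-SVP in the gas phase, with each barrier counted from the complex of the two partners, wherever nothing else is named. The calculation gives a barrier that comes to 16.3 kcal/mol above the complex of the two partners, in electronic energy at PBE0-D3(BJ)/def2-SVP//B3LYP-D3(BJ)/def2-SVP in the gas phase. For the cost of bending, the electronic distortion energy of partner A at B3LYP-D3(BJ)/def2-SVP in the gas phase, 19.3 kcal/mol, and that of partner B, 18.4 kcal/mol, are about the same. The interaction between the distorted partners enters as well: the 19.3 kcal/mol of electronic energy to distort partner A, the 18.4 kcal/mol of electronic energy to distort partner B and the electronic interaction energy of -26.6 kcal/mol between them add up to the barrier of 11.1 kcal/mol in electronic energy above the separated molecules at B3LYP-D3(BJ)/def2-SVP in the gas phase. What does a continuum medium do to the barrier? The barrier, counted from the separated molecules, rises by 1.6 kcal/mol on the way from the gas phase into the SMD (solvation model based on density) continuum model of toluene, at B3LYP-D3(BJ)/def2-SVP, in electronic energy. The barrier, counted from the separated molecules, rises by 3.1 kcal/mol on the way from the gas phase into the SMD (solvation model based on density) continuum model of acetonitrile, at B3LYP-D3(BJ)/def2-SVP, in electronic energy. Where does the step end? The path closes with a reaction energy of -22.2 kcal/mol between the minima at the two ends of the path, in electronic energy at PBE0-D3(BJ)/def2-SVP//B3LYP-D3(BJ)/def2-SVP in the gas phase.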